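`CC(=O)/[CH:2]=[N+:8](/C)[O-:5].COC[C:3]#[CH:9]`

An acetyl group sits on C2 of the nitrone `CC(=O)/[CH:2]=[N+:8](/C)[O-:5]`, and a methoxymethyl group sits on C3 of the alkyne `COC[C:3]#[CH:9]`; the whole step is drawn as `CC(=O)/[CH:2]=[N+:8](/C)[O-:5].COC[C:3]#[CH:9]>>COC[C:3]1=[CH:9][C@@H:2](C(C)=O)[N:8](C)[O:5]1`. The step drawn here, read from left to right, is a 1,3-dipolar cycloaddition of a nitrone to an alkyne. In the nitrone, C2 carries the acetyl group and one hydrogen and is doubly bonded to N8. The carbonyl carbon of the acetyl group is joined directly to C2, and the carbonyl oxygen carries no label. N8 bears a methyl group and O5, with a formal positive charge on N8 and a formal negative charge on O5. The reacting chain of the nitrone is therefore C2, N8 and O5, with C2 and O5 as its two ends. In the alkyne, a triple bond joins C3 and C9. C9 stands at the end of the molecule and bears one hydrogen. C3 bears the methylene carbon of the methoxymethyl group, and the ether oxygen of that group stands one atom away from C3. Two bonds form: C2-C9 joins the carbon end of the nitrone to the hydrogen-bearing alkyne carbon, and O5-C3 joins the oxygen end to the alkyne carbon with the methoxymethyl group. C2-N8 drops to a single bond, and C9-C3 drops to a double bond. The product holds a new ring of five atoms, in which C2 is a stereocentre bearing the acetyl group and N8 is a neutral nitrogen bearing the methyl group. Barriers from the separated molecules, in electronic energy, in the gas phase, on geometries optimised at B3LYP-D3(BJ)/def2-SVP. -1.3 kcal/mol: by so much this step's barrier moves from M06-2X/def2-TZVP, 11.0 kcal/mol, to ωB97M-V/def2-TZVP, 9.7 kcal/mol. That move has a median of -1.2 kcal/mol in its class (194 steps computed alike) and runs from -1.9 kcal/mol to -0.8 kcal/mol in eight of ten: this step lies inside that span. A next step of this class computed alike: its barrier at M06-2X/def2-TZVP plus the class's median, give or take 0.7 kcal/mol, is what to expect at ωB97M-V/def2-TZVP: it held in eight of ten or more of these steps. This step's own sum, 9.8 kcal/mol, misses its barrier at ωB97M-V/def2-TZVP by 0.1 kcal/mol: within the allowance.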